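Bonds to make and break in `CO[C:7]1=[CH:3][C@@H:11]2[C:10](=O)[O:6][C@H:9]1[C:8](C)=[C:4]2C>>CO[c:7]1[cH:3][cH:11][c:4](C)[c:8](C)[cH:9]1.O=[C:10]=[O:6]`: C11-C10 and C9-O6 both break, and no bond forms between atoms that were apart. The reactant has two ring carbons, C9 and C11, each bearing a hydrogen and joined to each other by three two-atom links. One link is the double bond C7 and C3 share, with a methoxy group on C7 and a hydrogen on C3. Another is the double bond between C8 and C4, with a methyl group on each of these carbons. The third is the ester link: O6 sits on C9, C10 sits on C11, and C10 carries a carbonyl oxygen as well as O6. With C11-C10 and C9-O6 broken, that link leaves as carbon dioxide, and O6-C10 rises to a double bond. The remaining carbons form a new benzene ring of six atoms. In it, C11-C3, C11-C4, C7-C9 and C9-C8 gain double-bond character, and the drawn double bonds C3-C7 and C4-C8 become bonds of the benzene ring. C9 and C11 now have a hydrogen as their one group outside the ring. We have computed 47 reactions of this reaction's class ourselves and counted them into a card (a summary in numbers, counted over reactions of one class); as drawn, each of them is a retro-Diels-Alder loss of carbon dioxide from the bicyclic adduct of a 2-pyrone and an alkyne; they all start from the adduct of 2-pyrone, or a 2-pyrone with one group at position 3, 4, 5 or 6, and a disubstituted alkyne; they have 11 to 15 non-hydrogen atoms in all. The setting: electronic energy, ωB97M-V/def2-TZVP//B3LYP-D3(BJ)/def2-SVP, the gas phase; a barrier is measured from the minimum at the reactant end of the path. With 19.2 kcal/mol as their median, eight of ten of the card's barriers fall between 16.9 kcal/mol and 21.3 kcal/mol. With each member left out in turn, the median of the others misses its barrier by 1.9 kcal/mol on the mean and comes within two kcal/mol for 68% of them. For this reaction, left out of the count, the card says 19.2 kcal/mol. This reaction's calculated barrier is 22.3 kcal/mol. Of the card's barriers eight in ten fill a range, and this one lies over its upper end. The estimate is 3.1 kcal/mol too low; this miss is larger than the card's mean error, 1.9 kcal/mol. At the saddle point, eight of ten of the card's reactions show C11-C10 at 1.67 Å to 1.81 Å; estimate 1.74 Å, calculation 1.72 Å; eight of ten of the card's reactions show C9-O6 at 1.88 Å to 1.96 Å; estimate 1.93 Å, calculation 1.97 Å.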